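`C1CC[CH:2]=[N+:1]([O-:3])C1.CO[C:9]#[C:8]C`

The ring of atoms where the bonds change has five members at the transition state: C2, N1 and O3 from one molecule, C8 and C9 from the other.

`C1CC[CH:2]=[N+:1]([O-:3])C1.CO[C:9]#[C:8]C>>CO[C:9]1=[C:8](C)[C@H:2]2CCCC[N:1]2[O:3]1`

Note to self, read the partners off the drawing. One molecule is a six-membered ring of five carbons and N1. N1 carries a formal positive charge, has O3 hanging off it with a formal negative charge, and is double-bonded to C2. C2 bears one hydrogen and a ring methylene, and the other ring neighbour of N1 is a methylene as well. The other molecule is an open chain built around the triple bond C8-C9: C8 bears a methyl group, C9 a methoxy group.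

Now the changes. C2-C8 forms, joining the ring carbon to the methyl-bearing carbon, and O3-C9 forms, joining the oxygen to the methoxy-bearing carbon. C2-N1 drops to a single bond and C8-C9 drops to a double bond. New in the product is a five-membered ring with one carbon-carbon double bond in it. N1 and O3 now carry no formal charge, and C2 is a stereocentre.

We have computed 57 reactions of this reaction's class ourselves and counted them into a card (a summary in numbers, counted over reactions of one class); as drawn, each of them is a 1,3-dipolar cycloaddition of a nitrone to an alkyne; all of them pair a nitrone with a disubstituted alkyne. Energies are electronic energies at ωB97M-V/def2-TZVP//B3LYP-D3(BJ)/def2-SVP in the gas phase; a barrier counts from the separated molecules. The card's barriers have a median of 12.0 kcal/mol; eight of ten lie between 6.5 kcal/mol and 14.5 kcal/mol. The card's test on itself: each member is left out in turn and given the median of the others; the mean absolute error is 2.3 kcal/mol, and 61% of the estimates lie within two kcal/mol. This reaction's own estimate, made without it, is 11.9 kcal/mol. This reaction's calculated barrier is 12.9 kcal/mol. This reaction's barrier falls inside the span of eight of ten of the card's barriers. By 1.0 kcal/mol the estimate is too low: a miss smaller than the card's mean error, 2.3 kcal/mol. At the saddle point, for C2-C8 the card's middle eight tenths run from 2.07 Å to 2.28 Å, the card's estimate is 2.20 Å, the calculated length 2.24 Å; for O3-C9 the card's middle eight tenths run from 2.02 Å to 2.32 Å, the card's estimate is 2.12 Å, the calculated length 2.12 Å.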